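Let us begin with what the forecaster could see, and what not. It had the two drawn molecules, the list of bonds that change, the level and the medium. It had no number from any calculation. Here are the same drawings on the board: `COC(=O)C[N+:1](=[CH2:3])[O-:9].O=C1OC[CH:4]=[CH:6]1>>COC(=O)C[N:1]1[CH2:3][C@@H:4]2COC(=O)[C@@H:6]2[O:9]1`. To fix the names, partner A is `[CH2:3]=[N+:1]([O-:9])CC(=O)OC`, which bears N1, C3 and O9, and partner B is `O=C1[CH:6]=[CH:4]CO1`, which bears C4 and C6. In partner A, N1 carries a formal positive charge and is drawn with a double bond to the methylene carbon C3, and O9 carries the formal negative charge. A methylene group links N1 to a methyl ester. Partner B is a five-membered lactone, and its ring double bond joins C4 and C6. C6 is the carbon bonded to the carbonyl group, while C4 is bonded to the ring methylene next to the ring oxygen. In the product, C3-C4 forms and O9-C6 forms, so a new five-membered ring is closed and shares the C4-C6 edge with the lactone.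

Now the reasoning from the drawings alone. The forecaster mistook C3 for the nucleophilic end of the three-atom unit, which in a nitrone is the oxygen, and reasoned that C3 would attack C4 and that O9 would close on C6 next to the carbonyl group. It expected the carbon-carbon contact to be the tighter of the two at the saddle point. The forecaster thought that the unsubstituted C3 should be open and reactive, and that conjugation and the ring should make the lactone double bond a willing partner. From additions of this kind to related alkenes it guessed its barrier. The forecaster judged that both new contacts would still be well short of bonding distance, and it concluded that the transition state would sit midway along the path.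

We turn to the calculation, geometry first. The reacting atoms N1, C3, C4, C6 and O9 form a ring of five atoms at the endo saddle point, and the path runs in one stage. For the carbon-carbon contact the optimised structure has C3-C4 measuring 2.03 Å at the transition state, against C3-C4 measuring 1.55 Å at the product end of the path. The blind forecast of 2.20 Å for C3-C4 at the transition state was 0.17 Å too long. The oxygen end comes next, where we find O9-C6 measuring 2.21 Å, on its way to O9-C6 measuring 1.43 Å at the product end of the path. On this distance, the blind forecast of 2.40 Å for O9-C6 at the transition state was 0.19 Å too long.

Lengths say only part of what we want, and we would like to know how much bonding is there. A word on the bookkeeping: bond orders are Wiberg bond orders in the IAO basis and charges are IAO charges, at B3LYP-D3(BJ)/def2-SVP. With that settled, the bond order of C3-C4 at the transition state, 0.47, is larger than that of O9-C6, 0.30. The bonds of the two starting pi systems are still with us, as seen in C3-N1 with a bond order of 1.32 at the transition state and C4-C6 with a bond order of 1.43. Counted as progress, C3-C4 stands at 48% of its change in bond order, and O9-C6 stands at 31% of its change in bond order. In the same currency, on average the two forming bonds stand at 39% of their change in bond order. Where does that place the saddle point on the path? The blind forecast that the transition state would be central does not hold: the transition state is early.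

What about electron flow between the two molecules? Among the frontier orbitals, the gap from the HOMO of partner A to the LUMO of partner B at B3LYP-D3(BJ)/def2-SVP, 4.8 eV, is smaller than the gap from the HOMO of partner B to the LUMO of partner A at B3LYP-D3(BJ)/def2-SVP, 6.7 eV. In the charges, partner A has given up 0.08 e of charge at the transition state.

Only now do we need energies, and the convention comes with them: what follows is enthalpy at B3LYP-D3(BJ)/def2-TZVP on geometries from B3LYP-D3(BJ)/def2-SVP in the gas phase wherever nothing else is named, with each barrier counted from the separated molecules. We can split the electronic climb into what it costs to bend each molecule and what they get back from each other. On the cost side, the electronic distortion energy of partner B at B3LYP-D3(BJ)/def2-SVP in the gas phase, 10.7 kcal/mol, is smaller than that of partner A, 15.5 kcal/mol. Set against this stands an electronic interaction energy of -22.7 kcal/mol between the two distorted partners at the transition state at B3LYP-D3(BJ)/def2-SVP in the gas phase. The ledger for the whole ring closure shows a -17.0 kcal/mol reaction energy in enthalpy between the separate, relaxed molecules of the two sides at B3LYP-D3(BJ)/def2-TZVP//B3LYP-D3(BJ)/def2-SVP in the gas phase. The height of the saddle point depends on the method we ask: with the saddle point and the minima on both sides kept as optimised at B3LYP-D3(BJ)/def2-SVP, the barrier in enthalpy above the separated molecules in the gas phase comes to 4.5 kcal/mol at B3LYP-D3(BJ)/def2-SVP, 4.0 kcal/mol at B3LYP-D3(BJ)/6-31G(d), 6.9 kcal/mol at M06-2X/6-31G(d), 6.9 kcal/mol at ωB97X-D/def2-SVP and 11.6 kcal/mol at B3LYP-D3(BJ)/def2-TZVP. For that final entry, the blind forecast of 14.0 kcal/mol for the barrier in enthalpy above the separated molecules at B3LYP-D3(BJ)/def2-TZVP//B3LYP-D3(BJ)/def2-SVP in the gas phase was 2.4 kcal/mol too high. B3LYP-D3(BJ)/def2-TZVP puts this step's reaction energy too high: on the same geometries ωB97M-V/def2-TZVP gives -27.3 kcal/mol in enthalpy.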